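`CC[CH:2]=[N+:7]=[N-:8].c1cc(C[C:3]#[CH:5])co1`

The ring in which the bonds change holds five atoms, C2, N7 and N8 from one molecule and C3 and C5 from the other, in the reaction `CC[CH:2]=[N+:7]=[N-:8].c1cc(C[C:3]#[CH:5])co1>>CC[C@H:2]1[N:7]=[N:8][C:3](Cc2ccoc2)=[CH:5]1`. As drawn, from left to right, this step is a 1,3-dipolar cycloaddition of a diazo compound to an alkyne. C2 carries the ethyl group and a hydrogen, C3 carries the methylene link to the furan ring, and C5 is the terminal carbon with its hydrogen. Reading the two sides of the arrow, C2-C5 is a new bond and N8-C3 is a new bond. C2-N7 drops to a single bond. C5-C3, drawn triple on the left, stands double in the ring of the product. Two molecules become one, and a saddle point lies between them. How high is that saddle point above the separated molecules? What becomes of that height when the bare electronic energy gives way, term by term, to the other kinds of energy? And where does the step lead?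

For all that comes next, unless the sentence names something else, read every energy as electronic energy at ωB97M-V/def2-TZVP on geometries from B3LYP-D3(BJ)/def2-SVP in the gas phase and every barrier as measured from the separated molecules. On that footing the calculation finds a barrier that comes to 13.5 kcal/mol in electronic energy above the separated molecules at ωB97M-V/def2-TZVP//B3LYP-D3(BJ)/def2-SVP in the gas phase. Zero-point energy is the first term to enter, and the step then has a barrier that comes to 14.5 kcal/mol in electronic energy with zero-point energy above the separated molecules at ωB97M-V/def2-TZVP//B3LYP-D3(BJ)/def2-SVP in the gas phase. The enthalpy of activation is the difference in enthalpy between the transition state and the separated reactants, with thermal motion included at a given temperature. For this step the computed value is a barrier that comes to 14.0 kcal/mol in enthalpy above the separated molecules at ωB97M-V/def2-TZVP//B3LYP-D3(BJ)/def2-SVP in the gas phase. Expressed as a shift, the barrier, counted from the separated molecules, moves by 0.5 kcal/mol when enthalpy takes the place of electronic energy at B3LYP-D3(BJ)/def2-SVP in the gas phase: the two values count as about the same.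

Free energy is the next quantity, taken first with the harmonic treatment of all modes, and here the step has a barrier that comes to 26.8 kcal/mol in free energy (harmonic, 1 atm) above the separated molecules at ωB97M-V/def2-TZVP//B3LYP-D3(BJ)/def2-SVP in the gas phase. Expressed as a shift, the barrier, counted from the separated molecules, rises by 13.3 kcal/mol when free energy (harmonic, 1 atm) takes the place of electronic energy at B3LYP-D3(BJ)/def2-SVP in the gas phase. The low modes come next, treated after Grimme, and the calculation reports a barrier that comes to 27.6 kcal/mol in free energy (low modes after Grimme, 1 atm) above the separated molecules at ωB97M-V/def2-TZVP//B3LYP-D3(BJ)/def2-SVP in the gas phase. The standard state is the last setting to vary. With the low modes still after Grimme, the molar standard state yields a barrier that comes to 25.7 kcal/mol in free energy (low modes after Grimme, 1 M) above the separated molecules at ωB97M-V/def2-TZVP//B3LYP-D3(BJ)/def2-SVP in the gas phase. With the harmonic treatment, the same standard state yields a barrier that comes to 24.9 kcal/mol in free energy (harmonic, 1 M) above the separated molecules at ωB97M-V/def2-TZVP//B3LYP-D3(BJ)/def2-SVP in the gas phase.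

That leaves the other end of the path, the ring of the product. The step has a -57.8 kcal/mol reaction energy in electronic energy between the minima at the two ends of the path at ωB97M-V/def2-TZVP//B3LYP-D3(BJ)/def2-SVP in the gas phase. The path has a -54.3 kcal/mol reaction energy in electronic energy between the minima at the two ends of the path at B3LYP-D3(BJ)/def2-SVP in the gas phase.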